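`C[S@:3]([CH2:6][C:7](C=O)=[CH2:2])=[O:8]>>C[S:3][O:8][CH2:2][C:7](C=O)=[CH2:6]`

`C[S@:3]([CH2:6][C:7](c1ccoc1)=[CH2:2])=[O:8]>>C[S:3][O:8][CH2:2][C:7](c1ccoc1)=[CH2:6]`

As drawn, from left to right, either reaction is a [2,3]-sigmatropic rearrangement of an allylic sulfoxide or selenoxide (the Mislow-Evans type).

Both reactions share one skeleton: a methyl sulfoxide whose sulfur, S3, carries O8, its methyl group and the methylene carbon C6. C6 is joined to C7, and C7 carries the terminal alkene methylene, C2. The bond changes are also shared: C2-O8 forms and C6-S3 breaks, so the allyl unit is handed from sulfur to oxygen and ends up attached through its opposite end. In the same step, S3-O8 drops to a single bond, C2-C7 drops to a single bond and C7-C6 rises to a double bond.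

The one change is the group on C7. The formyl member has an aldehyde group there, attached through its carbonyl carbon. The 3-furyl member has a furan ring, attached through a ring carbon that is not bonded to the ring oxygen. C7 forms and breaks no bond of its own, and it is bonded to both C2 and C6, so the changed group sits next to the carbons where bonds are made and lost. In each product, S3 carries the methyl group and O8, O8 is bonded to C2, and C6 is the new terminal alkene methylene on C7.

The zero of both barriers is the reactant at its lowest located minimum; no lower barrier is named where the two lie within 1.0 kcal/mol; one set of geometries, from B3LYP-D3(BJ)/def2-SVP, serves both levels; the numbers compared are electronic energies in the gas phase.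

The formyl member's barrier stands at 23.5 kcal/mol and the 3-furyl member's at 26.0 kcal/mol at M06-2X/def2-TZVP; the formyl member's is the lower by 2.5 kcal/mol.

At ωB97M-V/def2-TZVP one finds a barrier of 24.2 kcal/mol for the formyl member and of 26.6 kcal/mol for the 3-furyl member, a gap of 2.4 kcal/mol with the formyl member as the lower.

With the change of level the formyl member's barrier moves by +0.7 kcal/mol and the 3-furyl member's by +0.6 kcal/mol; the gap, the 3-furyl member's barrier less the formyl member's, goes from +2.5 kcal/mol to +2.4 kcal/mol: a move of 0.1 kcal/mol.

With 131 pairs of 119 reactions of this class counted, the same change of level moves a barrier by 0.6 kcal/mol in the median and a pair's gap by 0.2 kcal/mol, sizes without sign; eight of ten gaps move by 0.4 kcal/mol or less; the order that is called at M06-2X/def2-TZVP, in 78 pairs, stands at ωB97M-V/def2-TZVP in 75, is turned round in none and is too close to call in 3; the class's count takes in this pair too.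

Turning to a further pair of the class, take the gap at M06-2X/def2-TZVP as the estimate of the gap at ωB97M-V/def2-TZVP, usually to within 0.4 kcal/mol; a barrier by itself moves by 0.6 kcal/mol in the median, at least twice as far as a gap (0.2 kcal/mol); these numbers leave aside how near either level comes to the truth.

Worked on this pair: a move of 0.1 kcal/mol, within the allowance of 0.4 kcal/mol; the pair's order holds: the formyl member has the lower barrier at M06-2X/def2-TZVP and at ωB97M-V/def2-TZVP.

How often such an estimate holds was counted on some computed cases of the class; for further cases it may hold less often.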